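The ring in which the bonds change has five atoms, and `Fc1ccc([C:5]#[N+:3][O-:1])cc1.Cl[CH:6]=[CH2:2]>>Fc1ccc([C:5]2=[N:3][O:1][CH2:2][C@@H:6]2Cl)cc1` draws it for the 4-fluorophenyl member: O1, N3 and C5 come from one molecule, C6 and C2 from the other. In the drawing of the left side, O1 carries a negative formal charge, N3 a positive one, and a triple bond joins N3 to C5. C6 and C2 share a double bond, and C6 bears the chlorine. Two bonds form, C5-C6 and O1-C2, and they close the ring. C6-C2 drops to a single bond. C5-N3 is drawn triple on the left and double on the right, while the O1-N3 link is drawn single on both sides. In the product neither O1 nor N3 carries a formal charge, the chlorine stays on C6 beside C5, and C2 is a methylene group bonded to O1.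

All four members share the alkene `C=CCl`. What differs is the group on C5, which stands directly on the ring of reacting atoms, and none of the bonds that form involves an atom of that group. In `CC(C)[C:5]#[N+:3][O-:1]` the group is isopropyl, joined to C5 through a saturated carbon bearing two methyl groups. The other three members carry a benzene ring on C5. In `O=[N+]([O-])c1ccc([C:5]#[N+:3][O-:1])cc1` a nitro group stands across that ring from the link to C5, and `[O-:1][N+:3]#[C:5]c1ccc(F)cc1` has fluorine in the same place. In `COc1ccccc1[C:5]#[N+:3][O-:1]` a methoxy group sits on the ring carbon adjacent to the one bonded to C5. As drawn, the members fall into three groups: an alkyl group, two benzene rings substituted across from the link, and one benzene ring substituted beside it. The ring of five reacting atoms and the atoms that take up the new bonds are common to all of them.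

Three questions are open. How high is the climb to the transition state for each group on C5? What energy goes with the closure of the ring? And where do the two new bonds stand at the transition state, member by member?

The setting, unless another is named: electronic energy, ωB97M-V/def2-TZVP//B3LYP-D3(BJ)/def2-SVP, the gas phase, with a barrier measured from the separated molecules. Setting a benzene ring beside the alkyl group, the barrier in electronic energy above the separated molecules at ωB97M-V/def2-TZVP//B3LYP-D3(BJ)/def2-SVP in the gas phase for the 4-fluorophenyl member, 15.5 kcal/mol, is higher than that for the isopropyl member, 14.4 kcal/mol. For the other two members, the barrier in electronic energy above the separated molecules at ωB97M-V/def2-TZVP//B3LYP-D3(BJ)/def2-SVP in the gas phase for the 4-nitrophenyl member, 15.0 kcal/mol, and that for the 2-methoxyphenyl member, 14.8 kcal/mol, are about the same. Across the series the computed barriers span a range of 1.1 kcal/mol between the lowest and the highest value of the barrier in electronic energy above the separated molecules at ωB97M-V/def2-TZVP//B3LYP-D3(BJ)/def2-SVP in the gas phase in the series. Its counterpart is a range of 0.7 kcal/mol between the lowest and the highest value of the barrier in electronic energy above the separated molecules at B3LYP-D3(BJ)/def2-SVP in the gas phase in the series.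

Which other quantity changes from member to member? Take the reaction energy. Closure of the ring comes with a reaction energy of -48.8 kcal/mol in electronic energy between the separate, relaxed molecules of the two sides at ωB97M-V/def2-TZVP//B3LYP-D3(BJ)/def2-SVP in the gas phase for the 4-fluorophenyl member. Beside it stands a reaction energy of -48.1 kcal/mol in electronic energy between the separate, relaxed molecules of the two sides at ωB97M-V/def2-TZVP//B3LYP-D3(BJ)/def2-SVP in the gas phase for the isopropyl member. Next comes a reaction energy of -49.7 kcal/mol in electronic energy between the separate, relaxed molecules of the two sides at ωB97M-V/def2-TZVP//B3LYP-D3(BJ)/def2-SVP in the gas phase for the 4-nitrophenyl member. Then there is a reaction energy of -47.2 kcal/mol in electronic energy between the separate, relaxed molecules of the two sides at ωB97M-V/def2-TZVP//B3LYP-D3(BJ)/def2-SVP in the gas phase for the 2-methoxyphenyl member.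

How long are the two forming bonds at the saddle point? The optimised structures show lengths of 2.20 Å for C5-C6 and 2.24 Å for O1-C2 at the transition state of the 4-fluorophenyl member and lengths of 2.18 Å for C5-C6 and 2.26 Å for O1-C2 at the transition state of the isopropyl member. The other pair has lengths of 2.21 Å for C5-C6 and 2.26 Å for O1-C2 at the transition state of the 4-nitrophenyl member and lengths of 2.17 Å for C5-C6 and 2.24 Å for O1-C2 at the transition state of the 2-methoxyphenyl member.

Bond orders are the next quantity. The bond orders are of Wiberg's kind, in the IAO basis, at B3LYP-D3(BJ)/def2-SVP. The two forming bonds have made 30% of their change in bond order on average at the transition state of the 4-fluorophenyl member, and the two forming bonds have made 29% of their change in bond order on average at the transition state of the isopropyl member. The two forming bonds have made 29% of their change in bond order on average at the transition state of the 4-nitrophenyl member, while the two forming bonds have made 30% of their change in bond order on average at the transition state of the 2-methoxyphenyl member. As for the place of the saddle point on the path, the transition state is early in all four members.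

How evenly do the two forming bonds change? Computed structures give a synchronicity of 0.92 at the transition state of the 4-fluorophenyl member and a synchronicity of 0.92 at the transition state of the isopropyl member. The remaining pair has a synchronicity of 0.91 at the transition state of the 4-nitrophenyl member and a synchronicity of 0.94 at the transition state of the 2-methoxyphenyl member.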